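`Cc1cccc([C:2](C)=[O+:3][BH-:9](C)C)c1`

The forecaster thought at once of the formal charges: oxygen O3 positive, boron B9 negative. Let us put the whole step on the board, so that we all look at the same thing: `Cc1cccc([C:2](C)=[O+:3][BH-:9](C)C)c1>>Cc1cccc([C@@H:2](C)[O:3][B:9](C)C)c1`. As drawn, from left to right, this step is a hydride shift from boron to carbon in the Lewis adduct of a borane and a carbonyl compound.

We read the drawing slowly before we reason about anything. On the left, O3 is joined to C2 by a double bond and to B9 by a single bond. B9 carries two methyl groups and H9. C2 carries a methyl group and a benzene ring, and that ring has a methyl group of its own. On the right, the former H9 stands on C2, O3 is singly bonded to both of its neighbours, and neither O3 nor B9 bears a formal charge. So the bond H9-C2 forms, B9-H9 breaks, and C2-O3 drops to a single bond.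

What would one say from these structures alone? The forecaster reasoned that those charges should make C2 strongly electrophilic and B9-H9 unusually hydridic. It expected the shift to be quite easy compared with an intermolecular reduction. It argued that the cyclic arrangement of boron, oxygen, carbon and hydrogen should keep the barrier from being negligible. The forecaster judged that a strong driving force and a preorganised geometry should hold the barrier down all the same. That driving force was thought to come from neutralising the charges and forming the boron-oxygen and carbon-hydrogen bonds, though it was a mistake to count the boron-oxygen bond as new, since it is already there in the adduct and only strengthens. With so clear a release of energy, the transition state should come early. The forecaster pictured the bond from boron to hydrogen stretched only moderately at that point. The forming bond from carbon to hydrogen should remain long. H9 should still sit closer to boron than to carbon.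

Now we turn to the calculation, and we begin by fixing what its energies mean. Energies are given in enthalpy at PBE0-D3(BJ)/def2-TZVP//B3LYP-D3(BJ)/def2-SVP in the gas phase, unless something else is named, and a barrier is counted from the reactant at its lowest located minimum. The path has a single stage. Let us take the two ends of the path. The two sides differ by a reaction energy of -35.9 kcal/mol in enthalpy between the separate, relaxed molecules of the two sides at PBE0-D3(BJ)/def2-TZVP//B3LYP-D3(BJ)/def2-SVP in the gas phase. Between them the path crosses a barrier in enthalpy above the reactant at its lowest located minimum at PBE0-D3(BJ)/def2-TZVP//B3LYP-D3(BJ)/def2-SVP in the gas phase that comes to 9.9 kcal/mol. The blind forecast of 11.0 kcal/mol for the barrier in enthalpy above the reactant at its lowest located minimum at PBE0-D3(BJ)/def2-TZVP//B3LYP-D3(BJ)/def2-SVP in the gas phase came out 1.1 kcal/mol too high, which counts as a hit.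

Now we stand at the saddle point and take out a ruler. We begin with the bond that breaks. The optimised structures give a B9-H9 distance of 1.23 Å at the reactant end of the path and a B9-H9 distance of 1.27 Å at the transition state. The forecast of 1.40 Å for B9-H9 came out 0.13 Å too long. Turning to the bond that forms, the computed path has an H9-C2 distance of 1.10 Å at the product end of the path and an H9-C2 distance of 1.92 Å at the transition state. The forecast of 1.50 Å for H9-C2 came out 0.42 Å too short.

A ruler is one measure, and electrons give us another. The bond orders are of Wiberg's kind, in the IAO basis and the charges are IAO charges, at B3LYP-D3(BJ)/def2-SVP. We read the atoms in turn. B9 has 0.07 e on B9 at the reactant end of the path and 0.14 e on B9 at the transition state. H9 has -0.07 e on H9 at the reactant end of the path and -0.02 e on H9 at the transition state. C2 has 0.39 e on C2 at the reactant end of the path and 0.42 e on C2 at the transition state.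

Next we look at the bonds themselves. The saddle point has H9-C2 with a bond order of 0.11 and B9-H9 with a bond order of 0.77. The carbon-oxygen and boron-oxygen contacts appear there as C2-O3 with a bond order of 1.35 and B9-O3 with a bond order of 0.54. How far along is the step at this point? Measured from the reactant, H9-C2 has made 11% of its change in bond order, and B9-H9 has made 17% of its change in bond order. On average the two forming and breaking bonds stand at 14% of their change in bond order. The blind forecast that the transition state would be early holds: this is an early transition state.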